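`C=[C:6](N)[CH:7](C)[C:3](C)=[O:5]`

What happens in this rearrangement, bond by bond, and how is its barrier to be read?

The ring of atoms in which the bonds change has four members at the saddle point, C6, C7, C3 and O5, in the step `C=[C:6](N)[CH:7](C)[C:3](C)=[O:5]>>C=[C:6](N)[O:5]/[C:3](C)=[CH:7]/C`. A carbon-oxygen bond forms, a carbon-carbon bond breaks, a carbon-carbon single bond becomes a double bond and a carbon-oxygen double bond becomes a single bond: this step and the other members of its class, steps that start from one molecule, taken from two public data sets and computed anew, share this pattern of bonds. In the steps of one class the same bonds change and the same ones share an atom; the members have at most 10 non-hydrogen atoms.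

Take the reactant atom by atom. It is an open-chain ketone. Its carbonyl carbon C3 carries a methyl group and is double-bonded to O5. Joined to C3 is C7, a carbon with one hydrogen and a methyl group, and C7 is also joined to C6. C6 is an alkene carbon: it bears an amino group and a double bond to a terminal methylene group.

In the step, C6 passes from carbon to oxygen: the new bond C6-O5 forms and C6-C7 breaks. C3-C7 rises to a double bond, and C3-O5 drops to a single bond. The product is an ether with an alkene carbon on each side of O5: the oxygen now bridges C3 and C6, C3 and C7 are the new alkene pair, and C6 bears oxygen in place of C7.

The two barriers are taken from the minimum at the reactant end of the path; one level serves throughout, B3LYP-D3(BJ)/def2-SVP in the gas phase, for geometries and harmonic frequencies too; in this class one molecule passes through the saddle point. Zero-point energy is what a molecule's vibrations keep at absolute zero; a barrier takes in its change from starting point to saddle point. In electronic energy the barrier is 83.0 kcal/mol, with zero-point energy 79.3 kcal/mol: this step's correction comes to -3.7 kcal/mol. The class is counted over 244 steps: their median correction is -2.4 kcal/mol, and four in five of them fall between -3.3 kcal/mol and -1.3 kcal/mol; the step told here lies under that range. With only the electronic barrier of a further step in hand: take off 2.4 kcal/mol, keep 1.1 kcal/mol as margin; at least four of five counted steps lay inside. Here: 80.6 kcal/mol with the median correction, 79.3 kcal/mol by the calculation: 1.3 kcal/mol apart, outside the margin.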